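How high is the barrier when the ester group moves to the next ring carbon, and what does "the barrier" mean there?

Start with the drawing: `CO[C:8](=O)[C@:7]1(C)[CH:9]=[CH:3][C:2](c2ccco2)=[CH:4]1>>CO[C:8](=O)[C@H:9]1[C:7](C)=[CH:4][C:2](c2ccco2)=[CH:3]1`. In the reactant, C7 has four carbon neighbours: the methyl group, the ester carbon C8, and the ring atoms C9 and C4. C9 carries one hydrogen and is double-bonded to C3. C2 bears the furan ring and is double-bonded to C4. The ring has five atoms. On the right, C8 sits on C9, which keeps its hydrogen, while C7 keeps its methyl group. C8-C7 breaks and C8-C9 forms. C9-C3 drops to a single bond and C2-C4 drops to a single bond, while C7-C4 rises to a double bond and C3-C2 rises to a double bond.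

As drawn, from left to right, this step is a [1,5]-sigmatropic shift of an acyl group around a cyclopentadiene ring.

From the structures alone, one would expect C8 to bridge C7 and C9 in a cyclic transition state. The forecaster reasoned that the carbonyl could accept electron density from the ring in that bridged geometry. The forecaster judged that the furyl group would stabilise the ring alike in reactant and transition state. The barrier should therefore stand below that for a simple alkyl group moving the same way. The forecaster reasoned that the product would have a more substituted, better stabilised diene with the methyl group on it. It thought that moving the ester group off the quaternary C7 would help. The forecaster assumed that the furyl contribution would cancel between the two isomers. The step should then run moderately downhill.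

Now we need a convention: what follows is electronic energy at ωB97M-V/def2-TZVP on geometries from B3LYP-D3(BJ)/def2-SVP in the gas phase wherever nothing else is named, with each barrier counted from the reactant at its lowest located minimum. Counted that way, the calculation arrives at a barrier in electronic energy above the reactant at its lowest located minimum at ωB97M-V/def2-TZVP//B3LYP-D3(BJ)/def2-SVP in the gas phase that comes to 31.7 kcal/mol. The blind forecast of 27.0 kcal/mol for the barrier in electronic energy above the reactant at its lowest located minimum at ωB97M-V/def2-TZVP//B3LYP-D3(BJ)/def2-SVP in the gas phase came out 4.7 kcal/mol too low.

That zero is one choice. A second zero sits on the path itself, and there the calculation holds a barrier in electronic energy above the minimum at the reactant end of the path at ωB97M-V/def2-TZVP//B3LYP-D3(BJ)/def2-SVP in the gas phase that comes to 30.8 kcal/mol.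

Next, take the method. On the geometries optimised at B3LYP-D3(BJ)/def2-SVP, the saddle point's and those of the minima on both sides, the barrier in electronic energy above the reactant at its lowest located minimum in the gas phase comes to 29.0 kcal/mol at B3LYP-D3(BJ)/def2-SVP, 29.6 kcal/mol at M06-2X/6-31G(d), 27.6 kcal/mol at PBE0-D3(BJ)/def2-SVP, 31.3 kcal/mol at ωB97X-D/def2-TZVP and 31.7 kcal/mol at ωB97M-V/def2-TZVP. Taking the shifts one at a time, set against B3LYP-D3(BJ)/def2-SVP, M06-2X/6-31G(d)//B3LYP-D3(BJ)/def2-SVP moves the barrier, counted from the reactant at its lowest located minimum, by 0.6 kcal/mol, which counts as about the same, both in electronic energy in the gas phase. Next, set against B3LYP-D3(BJ)/def2-SVP, PBE0-D3(BJ)/def2-SVP//B3LYP-D3(BJ)/def2-SVP lowers the barrier, counted from the reactant at its lowest located minimum, by 1.4 kcal/mol, both in electronic energy in the gas phase. The third comparison is this: set against B3LYP-D3(BJ)/def2-SVP, ωB97X-D/def2-TZVP//B3LYP-D3(BJ)/def2-SVP raises the barrier, counted from the reactant at its lowest located minimum, by 2.3 kcal/mol, both in electronic energy in the gas phase.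

Then comes the medium. Going from the gas phase to a conductor-like polarizable continuum model of acetonitrile at B3LYP-D3(BJ)/def2-SVP, in electronic energy, moves the barrier, counted from the reactant at its lowest located minimum, by 0.6 kcal/mol, which counts as about the same, and going from the gas phase to the SMD (solvation model based on density) continuum model of acetonitrile at B3LYP-D3(BJ)/def2-SVP, in electronic energy, moves the barrier, counted from the reactant at its lowest located minimum, by 0.7 kcal/mol, which counts as about the same. A second solvent goes through both models as well: going from the gas phase to a conductor-like polarizable continuum model of toluene at B3LYP-D3(BJ)/def2-SVP, in electronic energy, moves the barrier, counted from the reactant at its lowest located minimum, by 0.3 kcal/mol, which counts as about the same, and going from the gas phase to the SMD (solvation model based on density) continuum model of toluene at B3LYP-D3(BJ)/def2-SVP, in electronic energy, moves the barrier, counted from the reactant at its lowest located minimum, by 0.3 kcal/mol, which counts as about the same.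

Finally, where does the step lead? The step closes with a reaction energy in electronic energy between the minima at the two ends of the path at ωB97M-V/def2-TZVP//B3LYP-D3(BJ)/def2-SVP in the gas phase that comes to -3.2 kcal/mol. It also shows a reaction energy in electronic energy between the separate, relaxed molecules of the two sides at ωB97M-V/def2-TZVP//B3LYP-D3(BJ)/def2-SVP in the gas phase that comes to -3.3 kcal/mol. It also has a reaction energy in electronic energy between the minima at the two ends of the path at B3LYP-D3(BJ)/def2-SVP in the gas phase that comes to -4.1 kcal/mol. The blind forecast of -4.0 kcal/mol for the reaction energy in electronic energy between the separate, relaxed molecules of the two sides at ωB97M-V/def2-TZVP//B3LYP-D3(BJ)/def2-SVP in the gas phase came out 0.7 kcal/mol too low, which counts as a hit.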